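In the reaction `C/[C:4](C1CCCC1)=[S+:6]\[O-:8].FC(F)(F)[C:2]#[CH:1]>>C[C@:4]1(C2CCCC2)[S:6][O:8][C:2](C(F)(F)F)=[CH:1]1`, a methyl group and a cyclopentyl group sit on C4, the carbon of the sulfine. C4 is double-bonded to S6, which bears a formal positive charge and a single bond to O8, and O8 bears a formal negative charge. As drawn, O8 stands cis to the methyl group across C4-S6. The partner is a terminal alkyne: C1 carries one hydrogen, and C2 carries a trifluoromethyl group. The step drawn here, read from left to right, is a 1,3-dipolar cycloaddition of a sulfine (a thiocarbonyl oxide) to an alkyne. The reacting ends of the sulfine are C4 and O8, with S6 between them; those of the alkyne are C1 and C2. Two bonds form: C4-C1 joins the sulfine carbon to the alkyne carbon that bears the hydrogen, and O8-C2 joins the oxygen to the alkyne carbon that bears the trifluoromethyl group. In the same step C4-S6 drops to a single bond, and C1-C2 drops from a triple to a double bond. At the saddle point the reacting atoms C1, C2, O8, S6 and C4 form a ring of five atoms. The product holds a new five-membered ring of C4, S6, O8, C2 and C1, free of formal charges. C4 is now a stereocentre bearing the methyl group, the cyclopentyl group, S6 and C1, and the trifluoromethyl group stays on C2, which is double-bonded to C1. Counted from the separated molecules: electronic energies, gas phase, geometries from B3LYP-D3(BJ)/def2-SVP throughout. This step's barrier is 21.9 kcal/mol at M06-2X/def2-TZVP and 21.2 kcal/mol at ωB97M-V/def2-TZVP: it moves by -0.7 kcal/mol. Over 511 steps of the class, computed alike, that change has a median of -0.5 kcal/mol; its middle eight tenths run from -1.1 kcal/mol to +0.2 kcal/mol: this step lies inside that span. A small median move, -0.5 kcal/mol: on a next step of this class computed alike allow for 0.7 kcal/mol around the barrier at M06-2X/def2-TZVP with the median added: so near the sum came to the barrier at ωB97M-V/def2-TZVP in eight of ten or more of these steps. This step's own sum, 21.4 kcal/mol, misses its barrier at ωB97M-V/def2-TZVP by 0.2 kcal/mol: within the allowance.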